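What can be read off the drawn structures before any energy is asked for? One molecule is `C=O`, labelled `[O:3]=[CH2:4]`: a carbonyl group whose carbon C4 bears two hydrogens. The other is `[H]/N=C1\NNC1(C)O`, labelled `[H]/N=[C:1]1\NN[C:8]1(C)[OH:9]`: a ring of four atoms, made of C1, two nitrogens and C8. C1 bears an imine nitrogen outside that ring. C8 bears a methyl group and the hydroxyl group made of O9 and H9.

Which bonds must change to reach `[H]/N=[C:1](/[CH2:4][OH:3])NN[C:8](C)=[O:9]`? C4-C1 forms and O3-H9 forms. C8-C1 breaks, which opens the small ring, and O9-H9 breaks. C8-O9 rises to a double bond, and C4-O3 drops to a single bond. At the saddle point the reacting atoms C1, C4, O3, H9, O9 and C8 form a ring of six atoms.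

The sceptic's question comes next: a barrier for this step is a barrier at which level? The convention has to be settled: what follows is electronic energy at B3LYP-D3(BJ)/def2-SVP in the gas phase wherever nothing else is named, with each barrier counted from the separated molecules. The saddle point and the minima on both sides were optimised at B3LYP-D3(BJ)/def2-SVP, and every other level is a single point on those structures.

How does the barrier move when the level changes? Start with the dispersion term, the one thing that separates the geometry's own level from its plain counterpart: at B3LYP-D3(BJ)/def2-SVP, in electronic energy, the D3(BJ) dispersion term lowers the barrier, counted from the separated molecules, by 5.8 kcal/mol. What does the step to another functional with another basis set do? The calculation gives this answer for M06-2X: set against B3LYP-D3(BJ)/def2-SVP, M06-2X/def2-TZVP//B3LYP-D3(BJ)/def2-SVP raises the barrier, counted from the separated molecules, by 8.7 kcal/mol, both in electronic energy in the gas phase. And the remaining level? Here, set against B3LYP-D3(BJ)/def2-SVP, ωB97M-V/def2-TZVP//B3LYP-D3(BJ)/def2-SVP raises the barrier, counted from the separated molecules, by 11.1 kcal/mol, both in electronic energy in the gas phase.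

Shifts alone leave the heights themselves unsaid. How high does the saddle point stand at each level? According to the calculation, keeping the structures of the saddle point and of the minima on both sides as B3LYP-D3(BJ)/def2-SVP gave them, the barrier in electronic energy above the separated molecules in the gas phase is 16.7 kcal/mol at B3LYP-D3(BJ)/def2-SVP, 22.5 kcal/mol at B3LYP/def2-SVP, 25.3 kcal/mol at M06-2X/def2-TZVP and 27.8 kcal/mol at ωB97M-V/def2-TZVP.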